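I start at the reactant end, with every bond as drawn. Here is the step, with labels on the reacting atoms: `CC[C@@:10](C)([C:1](=[O:8])[O-:6])[N+:5](=[O:4])[O-:3]>>CC/[C:10](C)=[N+:5](\[O-:4])[O-:3].[C:1](=[O:8])=[O:6]`. As drawn, from left to right, this step is a loss of carbon dioxide from a nitroacetate anion.

I read the left side. C10 carries four different groups: an ethyl group, a methyl group, the carboxylate carbon C1 and the nitro nitrogen N5. C1 is double-bonded to O8 and single-bonded to O6, and O6 carries a negative charge. N5 carries a positive charge. It is double-bonded to O4 and single-bonded to O3, and O3 carries a negative charge. So the anion has one net negative charge.

Now the right side. Carbon dioxide stands apart: C1 with O8 and O6, both on double bonds. The other product keeps the ethyl and methyl groups on C10. C10 is now double-bonded to N5. N5 keeps its positive charge, and O3 and O4 each carry a negative charge. The net charge there is again one negative.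

I write down the changes. C1-C10 breaks. O6-C1 rises to a double bond. C10-N5 rises to a double bond. N5-O4 drops to a single bond. These I carry along the path.

I fix my terms now. By bond order is meant the Wiberg bond order in the IAO basis, by charge the IAO charge. Unless the sentence names something else, read every energy as electronic energy at B3LYP-D3(BJ)/ma-def2-SVP (with p functions on hydrogen) in a conductor-like polarizable continuum model of water and every barrier as measured from the minimum at the reactant end of the path; the geometries were optimised in that medium too.

Now I walk the path. My eye goes to C1-C10. Once 6% of the stretch of the path in which the bonds change lies behind, the electronic energy at B3LYP-D3(BJ)/ma-def2-SVP (with p functions on hydrogen) in a conductor-like polarizable continuum model of water has come to 3.3 kcal/mol above the minimum at the reactant end of the path; C1-C10 measures 1.67 Å (bond order 0.79).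

C1-C10 is the bond I hold to. Where along the stretch does it reach the midpoint of its change? C1-C10 is half changed at 49% of the stretch of the path in which the bonds change.

Where does the transition state lie? 71% of that stretch lies before the transition state.

How far has C1-C10 come there? Early or late is judged here by the bond order: the breaking bond has come 77% of its way at the transition state (early under 40%, late over 60%), which makes it late; the place on the way, in per cent of the stretch, is a second measure.

I note the shape of the whole profile. The path has a single stage.

How high does the path stand at that saddle point? The calculation finds a barrier of 15.3 kcal/mol at B3LYP-D3(BJ)/ma-def2-SVP (with p functions on hydrogen) in a conductor-like polarizable continuum model of water, in electronic energy, above the minimum at the reactant end of the path. Beside it stands a barrier of 19.8 kcal/mol at ωB97M-V/def2-TZVP//B3LYP-D3(BJ)/ma-def2-SVP (with p functions on hydrogen) in a conductor-like polarizable continuum model of water, in electronic energy, above the minimum at the reactant end of the path.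

I go on and look at C1-C10 once more. Once 76% of the stretch of the path in which the bonds change lies behind, the electronic energy at B3LYP-D3(BJ)/ma-def2-SVP (with p functions on hydrogen) in a conductor-like polarizable continuum model of water has come to 15.2 kcal/mol above the minimum at the reactant end of the path; C1-C10 measures 2.38 Å (bond order 0.16).

The path goes on beyond the point at 76% of that stretch: the energy there is still 4.5 kcal/mol above the minimum at the product end of the path. The step has a 10.7 kcal/mol reaction energy at B3LYP-D3(BJ)/ma-def2-SVP (with p functions on hydrogen) in a conductor-like polarizable continuum model of water, in electronic energy, between the minima at the two ends of the path.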